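Which bonds have to be made and broken on the way across `C[C:3](C)=[C:5]=O.CC(=O)N(C)[C:1]#[C:2]C(F)(F)F>>CC(=O)N(C)[C:1]1=[C:2](C(F)(F)F)[C:3](C)(C)[C:5]1=O`, and what does the calculation say about the barrier of this step?

Two bonds have to be made, C3-C2 and C5-C1, and no bond is drawn as breaking outright. The step drawn here, read from left to right, is a [2+2] cycloaddition of a ketene with an alkyne to a cyclobutenone.

Take each molecule on the left in turn. The ketene is a chain of three atoms, C3, C5 and oxygen, joined by two consecutive double bonds. C5 carries nothing beyond those two neighbours, and C3 carries two methyl groups and no hydrogen. The alkyne has C1 and C2 joined by a triple bond, with a different substituent at each end. On C1 sits a nitrogen, and that nitrogen carries a methyl group and an acetyl group. On C2 sits a trifluoromethyl group. The labels pair the ends: the dimethyl carbon C3 meets the trifluoromethyl-bearing carbon C2, and the carbonyl carbon C5 meets the nitrogen-bearing carbon C1.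

In the product the new bonds close a four-membered ring of C1, C2, C3 and C5. C3-C5 drops to a single bond, and C1-C2, triple in the alkyne, is a double bond in the ring. C3 is now a ring carbon with four carbon neighbours, and C5 is a ring ketone carbon.

Barriers from the separated molecules, in electronic energy, in the gas phase, on geometries optimised at B3LYP-D3(BJ)/def2-SVP. Between B3LYP-D3(BJ)/def2-SVP and B3LYP-D3(BJ)/def2-TZVP this step's barrier moves by +4.4 kcal/mol: from 20.0 kcal/mol to 24.4 kcal/mol. Eight of ten of the 102 steps of its class computed alike show a move between +2.2 kcal/mol and +4.3 kcal/mol, with a median of +3.0 kcal/mol: this step lies over the upper end of that span. An estimate for a next step of the class computed alike: its barrier at B3LYP-D3(BJ)/def2-SVP and the class's median on top, 1.3 kcal/mol either way, for the barrier at B3LYP-D3(BJ)/def2-TZVP; eight of ten or more of the counted steps bear that out. This step itself: 20.0 kcal/mol at B3LYP-D3(BJ)/def2-SVP against 24.4 kcal/mol at B3LYP-D3(BJ)/def2-TZVP, 4.4 kcal/mol apart; with the median added 23.0 kcal/mol, 1.4 kcal/mol apart: outside the allowance. This step belongs to the 102 steps counted.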